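In `O=C(C(F)(F)F)/[CH:1]=[CH:7]/[CH2:9][N:5]=[N+:8]=[N-:4]>>O=C(C(F)(F)F)[C@@H:1]([N:4]=[N+:8]=[N-:5])[CH:7]=[CH2:9]`, the bond to be made is N4-C1 and the bond to be broken is N5-C9. As drawn, from left to right, this step is a [3,3]-sigmatropic shift of an allylic azide (Winstein rearrangement).

What is the starting molecule? It is `[N-:4]=[N+:8]=[N:5][CH2:9]/[CH:7]=[CH:1]/C(=O)C(F)(F)F`, an open chain with no ring. C9 is a methylene carbon, and it carries the azide group through N5. C9 is also bonded to C7, and C7 is joined to C1 by a carbon-carbon double bond. C7 and C1 each carry one hydrogen. C1 also bears a ketone carbonyl group, and the carbonyl carbon carries a trifluoromethyl group on its far side. The molecule is a trifluoromethyl ketone with the azide at the methylene end of its chain.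

How is the azide drawn? Its three nitrogen atoms run N5, N8, N4, with a double bond between each pair of neighbours. N8 has a positive formal charge, and the free end, N4, has a negative one. The new bond to C1 is made at this free end.

What happens between the carbon atoms? C7-C1 drops to a single bond. C9-C7 rises to a double bond. C1, C7 and C9 remain linked in the same sequence.

What is new in the product, `[CH2:9]=[CH:7][C@H:1]([N:4]=[N+:8]=[N-:5])C(=O)C(F)(F)F`? C1 now bears the azide group through N4, next to its hydrogen, the carbonyl group and C7, and it is a stereocentre as drawn. C9 is now a methylene end of a terminal alkene. N5 is the free end of the azide and has the negative formal charge, while N8 keeps the positive one.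

Barriers from the reactant at its lowest located minimum, in electronic energy, in the gas phase, on geometries optimised at B3LYP-D3(BJ)/def2-SVP. The barrier of this step: 29.0 kcal/mol at B3LYP-D3(BJ)/def2-SVP; 31.6 kcal/mol at ωB97M-V/def2-TZVP; the move, +2.6 kcal/mol. Of its class 46 steps are computed alike: for them that move has a median of +2.6 kcal/mol, and eight of ten lie between +2.3 kcal/mol and +3.3 kcal/mol: this step lies inside that span. What to allow for on a next step of this class computed alike: 0.7 kcal/mol around the barrier at B3LYP-D3(BJ)/def2-SVP with the class's median added, as in eight of ten or more of these steps. For this step the sum is 31.6 kcal/mol and the barrier at ωB97M-V/def2-TZVP 31.6 kcal/mol: 0.0 kcal/mol apart, within the allowance; without the median added the miss is 2.6 kcal/mol; this step is itself among the 46 steps counted.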